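Two bonds have to be made in `FC(F)(F)c1cccc([N:4]=[N+:3]=[N-:1])c1.C[C:2]#[C:6]Br>>C[c:2]1[n:1][n:3][n:4](-c2cccc(C(F)(F)F)c2)[c:6]1Br`, N4-C6 and N1-C2, and two bonds give up bond order, N3-N1 and C6-C2.

The step drawn here, read from left to right, is a 1,3-dipolar cycloaddition of an azide to an alkyne.

The azide, `FC(F)(F)c1cccc([N:4]=[N+:3]=[N-:1])c1`, is built on a benzene ring with two substituents in a meta relationship: a trifluoromethyl group and a chain of three nitrogen atoms. N4 is the chain atom joined to the benzene ring. N3 stands in the middle of the chain and carries the formal positive charge. N1 is the terminal atom, carries the formal negative charge and has no substituent. The alkyne, `C[C:2]#[C:6]Br`, is a short chain with a triple bond between C2 and C6. C2 carries a methyl group, C6 carries a bromine atom, and neither alkyne carbon has a hydrogen. Both ends of the nitrogen chain react, and both alkyne carbons react. N4 pairs with C6, and N1 pairs with C2. N3 gains no new partner and stays between its two neighbours. The triple bond C6-C2 is the one that loses bond order on the alkyne, and N3-N1 is the one that loses bond order on the azide. No atom leaves, so every atom of the two reactants is found in the single product. That product, `C[c:2]1[n:1][n:3][n:4](-c2cccc(C(F)(F)F)c2)[c:6]1Br`, holds a new five-membered triazole ring made of C2, N1, N3, N4 and C6, in which N4 bears the aryl group, C6 the bromine atom and C2 the methyl group.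

Electronic energies in the gas phase, barriers from the separated molecules; both levels on geometries from B3LYP-D3(BJ)/def2-SVP.

-3.1 kcal/mol: by so much this step's barrier moves from M06-2X/def2-TZVP, 24.4 kcal/mol, to ωB97M-V/def2-TZVP, 21.3 kcal/mol.

Of its class 125 steps are computed alike: for them that move has a median of -2.7 kcal/mol, and eight of ten lie between -3.2 kcal/mol and -2.3 kcal/mol: this step lies inside that span.

For a next step of this class computed alike: add the class's median to the barrier at M06-2X/def2-TZVP and allow for 0.5 kcal/mol: so near the sum came to the barrier at ωB97M-V/def2-TZVP in eight of ten or more of these steps.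

This step's own sum, 21.7 kcal/mol, misses its barrier at ωB97M-V/def2-TZVP by 0.4 kcal/mol: within the allowance.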